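`CN[N:7]([C:5](=O)O)[CH:6]=[CH2:8]`

I start with the reactant. N7 carries three groups: a methylamino group, the carboxyl carbon C5, and the vinyl carbon C6. C5 bears a carbonyl oxygen and a hydroxyl group. C6 sits next to N7 and is double-bonded to C8, a methylene end. As drawn, the step is `CN[N:7]([C:5](=O)O)[CH:6]=[CH2:8]>>CN/[N:7]=[CH:6]/[CH2:8][C:5](=O)O`.

Now I read off the changes. C8-C5 forms. C5-N7 breaks. C6-N7 rises to a double bond. C8-C6 drops to a single bond. The carboxyl group moves from N7 to C8, and the reacting atoms form a ring of four atoms at the transition state.

What would one expect from this? The forecaster reasoned that the lone pair on N7 would push toward C6. The forecaster pictured the alkene pi bond folding toward C5. It argued that the tight four-atom arrangement would have poor orbital overlap. It reasoned that an oxygen on C5 could lend a lone pair to the migrating centre. It reasoned that the methylamino group would strengthen the push from N7. It concluded that these two effects would soften the barrier. It expected the lone pair on N7 to expel the carboxyl group, so C5-N7 should stretch before C8-C5 forms. The transition state should lie roughly midway, with C5 suspended between its two partners. The whole event should run as one continuous stage through a single saddle point.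

I fix my terms now. Barriers are counted from the minimum at the reactant end of the path; unless something else is named they are given in electronic energy, in the gas phase, at B3LYP-D3(BJ)/def2-SVP. Bond orders are Wiberg bond orders in the IAO basis and charges are IAO charges.

C5 is the atom I watch. At 1% of the stretch of the path in which the bonds change the electronic energy at B3LYP-D3(BJ)/def2-SVP in the gas phase is 23.3 kcal/mol above the minimum at the reactant end of the path, with C8-C5 at 2.54 Å (bond order 0.02), C5-N7 at 1.46 Å (0.93).

Where does the transition state lie? The transition state comes at 40% of the stretch of the path in which the bonds change. The climb to that point comes to a 53.0 kcal/mol barrier in electronic energy above the minimum at the reactant end of the path at B3LYP-D3(BJ)/def2-SVP in the gas phase. The second level gives a 54.1 kcal/mol barrier in electronic energy above the minimum at the reactant end of the path at ωB97M-V/def2-TZVP//B3LYP-D3(BJ)/def2-SVP in the gas phase. On the height, the blind forecast of 38.0 kcal/mol for the barrier in electronic energy above the minimum at the reactant end of the path at B3LYP-D3(BJ)/def2-SVP in the gas phase was 15.0 kcal/mol too low. For its place along the path, the blind forecast that the transition state would be central holds: judged by how far the bond changes have come, the transition state is central.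

How many stages does the path have? The forecast that the path would run in one stage holds: the path runs in one stage.

What is the timing of C8-C5 and C5-N7? C8-C5 reaches half of its change at 42% of the stretch of the path in which the bonds change, and C5-N7 reaches half of its change at 49% of that stretch. Concerning the sequence, the blind forecast that C5-N7 would change before C8-C5 along the path has the numbers leaning against it: they put C8-C5 ahead, though not by enough on every measure for a firm call.

I return to C5 and its two partners, C8 and N7. At 98% of the stretch of the path in which the bonds change the electronic energy at B3LYP-D3(BJ)/def2-SVP in the gas phase is 17.5 kcal/mol above the minimum at the reactant end of the path, with C8-C5 at 1.57 Å (bond order 0.93), C5-N7 at 2.14 Å (0.09). The point at 98% of that stretch is not the path's end: its energy stands 30.6 kcal/mol above the minimum at the product end of the path. The step has a reaction energy in electronic energy between the minima at the two ends of the path at B3LYP-D3(BJ)/def2-SVP in the gas phase that comes to -13.1 kcal/mol.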